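What exactly changes in this step, and how do I estimate the correction to its reaction energy?

Let us take it from the drawing, where the groups on and next to the reacting atoms can be read straight off: `CC(C)C[N+:4]([B-:3](Cl)(Cl)[CH2:2][CH:5]=[CH2:8])=[CH2:6]>>CC(C)C[N:4]([B:3](Cl)Cl)[CH2:6][CH2:8][CH:5]=[CH2:2]`. The step drawn here, read from left to right, is a transfer of the allyl group from boron to the imine carbon within the adduct of an allylborane with an imine, over a ring of six, giving an aminoborane.

The left side is one molecule, with a formal negative charge on B3 and a formal positive charge on N4. Two chlorines sit on B3, and an isobutyl group sits on N4. The allyl group is attached to B3 through its methylene carbon C2; C5 is its middle carbon, and C8 is its end carbon, joined to C5 by a double bond. The imine carbon is C6, a methylene carbon double-bonded to N4.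

The right side is also one molecule, and it has no formal charges. On that side C8-C6 is a new bond, and C2-B3 is lost. C5-C2 rises to a double bond. C8-C5 drops to a single bond, and N4-C6 drops to a single bond as well. The carbon chain on the right runs from N4 through C6, C8 and C5 to C2, with C2 as its methylene end.

Both reaction energies are taken between the reactant and the product, each at its lowest located minimum, the reactant side's energy being taken off the product side's; in this class one molecule becomes another; the geometries, the harmonic frequencies and the energies all come from one level, B3LYP-D3(BJ)/def2-SVP in the gas phase; 298.15 K, every species an ideal gas at 1 atm; the entropy term means minus the temperature times the entropy of the product side less that of the reactant side, so lost entropy shows as a plus. This step's reaction energy is -21.1 kcal/mol in electronic energy and -20.3 kcal/mol in free energy: a correction of +0.8 kcal/mol. This correction is made of +1.3 kcal/mol in zero-point energy and thermal enthalpy and -0.5 kcal/mol in the entropy term. Class aside, over 17,607 computed steps in which one molecule becomes another, none larger than 26 non-hydrogen atoms, the correction has a median of +0.1 kcal/mol, and four in five lie between -1.6 kcal/mol and +3.1 kcal/mol; for a step whose class is not counted, that gives the rule by the count of molecules: the electronic reaction energy as it stands, margin 3.0 kcal/mol. In this class by itself 192 steps are counted: a median correction of +1.5 kcal/mol, with four in five from +0.5 kcal/mol to +2.6 kcal/mol; this step lies inside that range. Knowing the class sharpens the estimate: add 1.5 kcal/mol to the electronic reaction energy of a further step to reach the one in free energy, margin 1.1 kcal/mol (how far that range reaches from its median: at least four in five of the counted steps stay within that margin); such a margin covers the correction alone and says nothing of how accurate either reaction energy is; this class's margin exceeds half of its median correction (1.1 kcal/mol against 1.5 kcal/mol): four in five counted steps are corrected the same way, by anything from +0.5 kcal/mol to +2.6 kcal/mol, so the class's rule gives the sign rather than the amount. Here the rule by the count of molecules leaves -21.1 kcal/mol as it stands, and the calculation gives -20.3 kcal/mol: a gap of 0.8 kcal/mol, inside that rule's margin of 3.0 kcal/mol. The class's rule yields -21.1 kcal/mol plus 1.5 kcal/mol, that is -19.6 kcal/mol, and leaves 0.7 kcal/mol to the computed -20.3 kcal/mol: inside the class's margin of 1.1 kcal/mol; here the class's rule comes nearer.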